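From `C[c:8]1[n:11][n:2][cH:6][n:3][n:5]1.CCO[C:9]#[CH:1]>>CCO[C:9]1=[CH:1][C@H:6]2[N:2]=[N:11][C@:8]1(C)[N:5]=[N:3]2`, the bonds to make are C8-C9 and C6-C1, and none has to break outright.

As drawn, from left to right, this step is a Diels-Alder reaction of an azine with an alkyne.

The left side holds two molecules. The azine is a methyl tetrazine, a six-membered ring of C8, N11, N2, C6, N3 and N5: four nitrogens, two carbons. The alkyne is ethoxyacetylene, with its triple bond between C9 and C1. The right side holds one molecule, a bicycle with C6 and C8 as bridgeheads, both drawn as stereocentres and linked by three two-atom bridges: N11-N2, N5-N3 and C1-C9.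

No atom leaves. The ring's alternating bonds are what is gone. C8-N5, C8-N11, N2-C6 and N3-C6 each drop to a single bond, while N5-N3 and N11-N2 each rise to a double bond. C9-C1 is a double bond on the product side.

At the reacting atoms, C8 carries the methyl group and bonds to C9, which carries the ethoxy oxygen. C6 carries a hydrogen and bonds to C1, which carries a hydrogen too.

The geometries come from B3LYP-D3(BJ)/def2-SVP and stay the same at both levels; by reaction energy is meant the difference between the separate, relaxed molecules of the two sides; the energies are electronic, in the gas phase.

From B3LYP/def2-SVP to B3LYP-D3(BJ)/def2-SVP this step's reaction energy goes from -40.7 kcal/mol to -48.3 kcal/mol; the shift is -7.6 kcal/mol.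

Among the 182 steps counted for this class, the same change of level shifts the reaction energy by -8.8 kcal/mol in the median, by -11.0 kcal/mol to -6.9 kcal/mol in eight of ten; among those counted, this step lies inside that span.

With a further step of this class in hand, its reaction energy at B3LYP/def2-SVP less 8.8 kcal/mol stands for the one at B3LYP-D3(BJ)/def2-SVP, usually to within 2.2 kcal/mol (how far that span reaches from its median); the margin is on the shift between the two levels alone, not on how accurate either level is.

For this step the rule yields -40.7 kcal/mol less 8.8 kcal/mol, that is -49.5 kcal/mol, where B3LYP-D3(BJ)/def2-SVP gives -48.3 kcal/mol, a gap of 1.2 kcal/mol, inside the margin; the rule aside, 7.6 kcal/mol separates the value at B3LYP/def2-SVP from the value at B3LYP-D3(BJ)/def2-SVP.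

How often such an estimate holds was counted on some computed cases of the class; for further cases it may hold less often.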